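`C[C:7]1(C)[O:9][CH:1]=[C:2]1C1CCCC1`

Two methyl groups sit on C7, a cyclopentyl group sits on C2, and C1 bears one hydrogen in the reaction `C[C:7]1(C)[O:9][CH:1]=[C:2]1C1CCCC1>>C[C:7](C)=[C:2](C1CCCC1)[CH:1]=[O:9]`. The step drawn here, read from left to right, is a four-electron ring opening of a 2H-oxete.

What does the reactant hold? The reactant `C[C:7]1(C)[O:9][CH:1]=[C:2]1C1CCCC1` has a four-membered ring of O9, C1, C2 and C7, with a double bond between C1 and C2. O9 links C1 to C7, and C7 closes the ring through its bond to C2. The four bonds of C7 go to O9, C2 and the two methyl carbons.

Which bonds change? O9-C7 breaks. O9-C1 rises to a double bond. C2-C7 rises to a double bond. C1-C2 drops to a single bond.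

What does the product hold? In the product `C[C:7](C)=[C:2]([CH:1]=[O:9])C1CCCC1`, C1 is the carbon of an aldehyde group. That group stands on C2, one end of a carbon-carbon double bond whose other end is C7.

Barriers are heights above the reactant at its lowest located minimum; all barriers rest on electronic energies from B3LYP-D3(BJ)/def2-SVP; the geometries are those optimised in the gas phase, and a solvent model enters by single-point energies on them. For this step a barrier of 24.0 kcal/mol in a conductor-like polarizable continuum model of acetonitrile stands beside one of 24.4 kcal/mol in the SMD (solvation model based on density) continuum model of acetonitrile: a change of +0.4 kcal/mol. Looking at all 318 counted steps of this class, the shift of the barrier has +0.3 kcal/mol as its median and +0.1 kcal/mol to +0.5 kcal/mol as the span of eight in ten; this step, itself counted, lies within that span. If a further step of this class is in question, the barrier in the conductor-like model of acetonitrile plus 0.3 kcal/mol serves as the estimate of the one in the SMD model of acetonitrile; the margin on that is 0.2 kcal/mol (so far does the span reach from its median); the margin takes up the spread of the shift: how near a continuum model comes to a real solvent is another matter; at 0.2 kcal/mol the margin is over half of the median's 0.3 kcal/mol: the rule says which way the barrier shifts rather than how far. On the present step 24.0 kcal/mol plus 0.3 kcal/mol comes out at 24.3 kcal/mol; the barrier computed in the SMD model of acetonitrile is 24.4 kcal/mol; the gap, 0.1 kcal/mol, lies inside the margin; had nothing been added, 0.4 kcal/mol would lie between the two.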